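`Cl[C:9](COC/[CH:4]=[CH:3]/[CH:8]=[CH2:5])=[CH2:7]`

Two bonds have to be made: C5-C7 and C4-C9. No bond breaks outright. C8-C3 rises to a double bond. C5-C8, C3-C4 and C7-C9 each drop to a single bond.

I look at the reactant, `[CH2:5]=[CH:8]/[CH:3]=[CH:4]/COC[C:9](=[CH2:7])Cl`. C9 carries the chlorine and is double-bonded to the methylene end C7. A chain of carbon, oxygen and carbon links C9 to C4. C4 starts the run C4, C3, C8, C5, with double bonds at both ends. Now the product, `Cl[C@:9]12[CH2:7][CH2:5][CH:8]=[CH:3][C@H:4]1COC2`. C4, C3, C8, C5, C7 and C9 make a six-membered ring. C4 and C9 also belong to a five-membered ring that holds the oxygen. I have the connectivity, so I move to the energies.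

The saddle point and the minima on both sides were optimised at B3LYP-D3(BJ)/def2-SVP, in gas phase. The transition state is cis. Every other level here is a single point on those geometries. I have three questions. How high is the barrier at the geometry's own level? What is the reaction energy there? How far do the numbers shift at the other levels?

I fix the convention: unless something else is named, an energy here is an electronic energy at B3LYP-D3(BJ)/def2-SVP in the gas phase, and a barrier is counted from the reactant at its lowest located minimum. The calculation puts this step at a barrier of 20.2 kcal/mol in electronic energy above the reactant at its lowest located minimum at B3LYP-D3(BJ)/def2-SVP in the gas phase. Across the whole step I have a -38.2 kcal/mol reaction energy in electronic energy between the separate, relaxed molecules of the two sides at B3LYP-D3(BJ)/def2-SVP in the gas phase.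

I turn to a second level, on the same structures. The saddle point now stands at a barrier of 25.8 kcal/mol in electronic energy above the reactant at its lowest located minimum at B3LYP/6-31G(d)//B3LYP-D3(BJ)/def2-SVP in the gas phase. For the whole step I note a -33.9 kcal/mol reaction energy in electronic energy between the separate, relaxed molecules of the two sides at B3LYP/6-31G(d)//B3LYP-D3(BJ)/def2-SVP in the gas phase. I want the shift as well. Going from B3LYP-D3(BJ)/def2-SVP to B3LYP/6-31G(d)//B3LYP-D3(BJ)/def2-SVP, in electronic energy in the gas phase, raises the barrier, counted from the reactant at its lowest located minimum, by 5.6 kcal/mol.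

A third level remains, again on the same structures. Here the step carries a barrier of 24.3 kcal/mol in electronic energy above the reactant at its lowest located minimum at ωB97X-D/def2-SVP//B3LYP-D3(BJ)/def2-SVP in the gas phase. For the two sides I note a -46.0 kcal/mol reaction energy in electronic energy between the separate, relaxed molecules of the two sides at ωB97X-D/def2-SVP//B3LYP-D3(BJ)/def2-SVP in the gas phase. One shift remains to write down. Going from B3LYP-D3(BJ)/def2-SVP to ωB97X-D/def2-SVP//B3LYP-D3(BJ)/def2-SVP, in electronic energy in the gas phase, raises the barrier, counted from the reactant at its lowest located minimum, by 4.1 kcal/mol.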